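What did the forecaster have in front of it, and what was missing? It had the drawn acyl azide, `COC(OC)[C@H:3](C)[C:6](=O)[N:2]=[N+:9]=[N-:5]`, the two products `COC(OC)[C@H:3](C)[N:2]=[C:6]=O` and `[N:9]#[N:5]`, and the list of bonds that change. It had no energy, no length and no optimised geometry. The drawing alone says this much: C3 carries a methyl group and the carbon with the two methoxy groups, and it is bonded to the carbonyl carbon C6. C6 is bonded to N2, the inner nitrogen of the azide chain. To reach the isocyanate, C3-C6 breaks, C3-N2 forms, and N2-N9 breaks, which sets the two outer nitrogen atoms free as dinitrogen.

From there the forecaster reasoned that the loss of dinitrogen should be strongly favourable. It reasoned also that the shift of C3 would have to be coupled to the stretching of the bond between the nitrogen atoms, and it expected the barrier to reflect both. The forecaster thought that a secondary carbon should migrate with ease. For the geometry, it expected the new bond from C3 to N2 to be only partly made at the saddle point. It guessed that the bond to the departing dinitrogen would be stretched beyond its length in the azide yet would still be some way from parting. The forecaster argued that a strongly exothermic step should have a saddle point whose geometry is closer to the azide than to the isocyanate.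

What has to be known before any of this can be weighed? To begin with, the place of the migrating carbon. The optimised saddle point has C3-N2 measuring 2.19 Å at the transition state, against C3-N2 measuring 1.45 Å at the product end of the path. On that distance, the blind forecast of 2.10 Å for C3-N2 at the transition state came out 0.09 Å too short, which counts as a hit.

Where does the old bond of C3 stand? The same structure shows C3-C6 measuring 1.60 Å, and the path starts with C3-C6 measuring 1.52 Å at the reactant end of the path.

How far has the dinitrogen gone? In the azide the calculation finds N2-N9 measuring 1.24 Å, and at the top of the path N2-N9 measuring 1.81 Å at the transition state. The forecast of 1.55 Å for N2-N9 came out 0.26 Å too short.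

Lengths say where the atoms are; how much bonding is left between them is a separate question. A word on terms: by bond order is meant the Wiberg bond order in the IAO basis, by charge the IAO charge, at B3LYP-D3(BJ)/def2-SVP. Bond by bond, N2-N9 stands at 68% of its change in bond order at the transition state, while C3-C6 stands at 20% of its change in bond order. For the new bond, C3-N2 stands at 15% of its change in bond order. The comparison of the two breaking bonds runs the same way: the bond order of N2-N9 at the transition state, 0.47, is smaller than that of C3-C6, 0.76. As to the sequence, along the path N2-N9 changes before C3-N2, and along the path the bonds change in one stage. Over the whole set, on average the three forming and breaking bonds stand at 34% of their change in bond order at the transition state. As for the place of the saddle point on the path, the blind forecast that the transition state would be early holds: the saddle point is early.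

How much energy does the step release? The convention comes before the number: barriers are counted from the reactant at its lowest located minimum; unless something else is named they are given in electronic energy, in the gas phase, at ωB97M-V/def2-TZVP//B3LYP-D3(BJ)/def2-SVP. The computed balance of the two sides is a reaction energy of -54.3 kcal/mol in electronic energy between the separate, relaxed molecules of the two sides at ωB97M-V/def2-TZVP//B3LYP-D3(BJ)/def2-SVP in the gas phase.

And how high is the climb, and how firmly does the number stand when the method is changed? On one and the same geometry, the barrier in electronic energy above the reactant at its lowest located minimum in the gas phase, always with the saddle point and the minima on both sides as optimised at B3LYP-D3(BJ)/def2-SVP, comes to 34.7 kcal/mol at B3LYP-D3(BJ)/def2-SVP, 29.9 kcal/mol at B3LYP/6-31G(d), 29.3 kcal/mol at B3LYP-D3(BJ)/def2-TZVP, 31.0 kcal/mol at ωB97X-D/6-311+G(d,p) and 26.8 kcal/mol at ωB97M-V/def2-TZVP. Against the last of these values, the blind forecast of 27.0 kcal/mol for the barrier in electronic energy above the reactant at its lowest located minimum at ωB97M-V/def2-TZVP//B3LYP-D3(BJ)/def2-SVP in the gas phase came out 0.2 kcal/mol too high, which counts as a hit.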